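`[CH:3]#[N+:2][S-:4].CO[C:6]#[CH:5]`

Two new bonds have to be made, C3-C5 and S4-C6, and the reaction as drawn is `[CH:3]#[N+:2][S-:4].CO[C:6]#[CH:5]>>CO[c:6]1[s:4][n:2][cH:3][cH:5]1`. No bond has to break outright. C3-N2 and C5-C6 both start as triple bonds and end as bonds of the new ring. On the left stands a three-atom unit, C3, N2 and S4 in a row, with a formal plus charge on N2 and a formal minus charge on S4. On the right stands an alkyne with a methoxy group on C6 and a hydrogen on C5. The ends of the unit go to the ends of the triple bond: C3 to C5, S4 to C6. That closes a five-membered ring of S4, N2, C3, C5 and C6, with the methoxy group on C6, right beside the sulfur.

The step drawn here, read from left to right, is a 1,3-dipolar cycloaddition of a nitrile sulfide to an alkyne.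

The saddle point and the minima on both sides were optimised at B3LYP-D3(BJ)/def2-SVP in the gas phase. B3LYP/def2-SVP and ωB97M-V/def2-TZVP are single points on those geometries, so the structures stay put and only the energy recipe changes. A chemist planning this step has three plain questions. How high is the barrier? How much does that number depend on the level it is read at? And how much energy comes out once the ring has closed?

To read the numbers, unless something else is named, an energy here is an electronic energy at B3LYP-D3(BJ)/def2-SVP in the gas phase, and a barrier is counted from the separated molecules. The geometry's own level gives a barrier in electronic energy above the separated molecules at B3LYP-D3(BJ)/def2-SVP in the gas phase that comes to 7.7 kcal/mol. Reading the energies of those structures again brings a barrier in electronic energy above the separated molecules at B3LYP/def2-SVP//B3LYP-D3(BJ)/def2-SVP in the gas phase that comes to 12.3 kcal/mol. A different functional and a different basis set bring a barrier in electronic energy above the separated molecules at ωB97M-V/def2-TZVP//B3LYP-D3(BJ)/def2-SVP in the gas phase that comes to 11.2 kcal/mol.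

Now the other end of the step: the closed ring `COc1ccns1` against the starting molecules `C#[N+][S-]` and `C#COC`. The geometry's own level puts the balance at a reaction energy in electronic energy between the separate, relaxed molecules of the two sides at B3LYP-D3(BJ)/def2-SVP in the gas phase that comes to -90.7 kcal/mol. The next reading of the same minima gives a reaction energy in electronic energy between the separate, relaxed molecules of the two sides at B3LYP/def2-SVP//B3LYP-D3(BJ)/def2-SVP in the gas phase that comes to -85.2 kcal/mol. With the different functional and basis set, the figure is a reaction energy in electronic energy between the separate, relaxed molecules of the two sides at ωB97M-V/def2-TZVP//B3LYP-D3(BJ)/def2-SVP in the gas phase that comes to -96.2 kcal/mol.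

Back to the barrier, and to the gap between each single point and the level that found the structures, taken in the same order. Going from B3LYP-D3(BJ)/def2-SVP to B3LYP/def2-SVP//B3LYP-D3(BJ)/def2-SVP, in electronic energy in the gas phase, raises the barrier, counted from the separated molecules, by 4.7 kcal/mol. For the other single point, going from B3LYP-D3(BJ)/def2-SVP to ωB97M-V/def2-TZVP//B3LYP-D3(BJ)/def2-SVP, in electronic energy in the gas phase, raises the barrier, counted from the separated molecules, by 3.5 kcal/mol.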